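Look at which groups sit on the reacting atoms in `Brc1ccc([C:4]#[CH:1])cc1.C[S:5][OH:3]>>C[S@@:5]([C:4](c1ccc(Br)cc1)=[CH2:1])=[O:3]`. As drawn, from left to right, this step is a syn addition of a sulfenic acid to an alkyne over five centres, giving the vinyl sulfoxide. What do you find on the left? The alkyne `[CH:1]#[C:4]c1ccc(Br)cc1` is terminal: C4 carries a para-bromophenyl ring, and C1, at the end of the chain, carries one hydrogen. The sulfenic acid `C[S:5][OH:3]` has a methyl group and O3 on S5, and O3 carries H3. And on the right? The vinyl sulfoxide `[CH2:1]=[C:4](c1ccc(Br)cc1)[S@:5](C)=[O:3]` has a methyl group, O3 and C4 on S5. Which bonds are new? C4-S5 forms, joining the sulfur to the ring-bearing carbon, and C1-H3 forms at the chain end. Which bond is gone? O3-H3 breaks: H3 passes from O3 to C1. C1-C4, a triple bond on the left, is a double bond on the right. C1 carries two hydrogens on the right, the former H3 and the one it brought, as a methylene end, and C4 carries the ring and S5. The sulfur-oxygen bond, single on the left, is drawn double on the right, and S5 is drawn with a defined configuration. Reaction energies are differences between the separate, relaxed molecules of the two sides; both levels are run on one set of geometries, from B3LYP-D3(BJ)/def2-SVP; all energies are electronic energies in the gas phase. From B3LYP-D3(BJ)/def2-SVP to ωB97M-V/def2-TZVP this step's reaction energy goes from -26.7 kcal/mol to -31.3 kcal/mol; that is a shift of -4.6 kcal/mol. In this class, with 289 steps counted, the median shift is -4.4 kcal/mol, with eight of ten between -5.1 kcal/mol and -2.8 kcal/mol; this step is among those counted and lies inside that span. Given a further step of the class, take 4.4 kcal/mol off its reaction energy at B3LYP-D3(BJ)/def2-SVP to estimate the one at ωB97M-V/def2-TZVP, usually to within 1.6 kcal/mol, as far as that span reaches from the median; the margin tells how well the one level can stand in for the other in this class, not how accurate either is. On this step: -26.7 kcal/mol less 4.4 kcal/mol gives -31.1 kcal/mol; the value computed at ωB97M-V/def2-TZVP is -31.3 kcal/mol, 0.2 kcal/mol away, inside the margin.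

How often such an estimate holds was counted on some computed cases of the class; for further cases it may hold less often.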